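How does this ring give up its two nitrogen atoms, and what does the path look like from one end to the other?

Let us take it slowly and start with the drawing, before any energy comes in. Here is the molecule with its labels: `Clc1ccc([C@@H:4]2[CH:2]=[CH:6][CH2:1][N:8]=[N:7]2)cc1`. Look first at the two carbons that hold the nitrogens. C4 carries the chlorophenyl group and one hydrogen, while C1 is a methylene carbon with two hydrogens. C4 is bonded to N7, C1 is bonded to N8, and N7 and N8 share a double bond. On the carbon side, C4 is joined to C2, C2 is double-bonded to C6, and C6 is joined to C1. C2 and C6 each carry one hydrogen, and neither nitrogen carries any. The ring as drawn has six members.

As drawn, from left to right, this step is a retro-Diels-Alder loss of dinitrogen from a 3,6-dihydropyridazine to a diene.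

Now read off what has to change. Two bonds break, C4-N7 and C1-N8. C4-C2 and C6-C1 each rise to a double bond, C2-C6 drops to a single bond, and N8-N7 rises to a triple bond. The carbons leave as the diene `[CH2:1]=[CH:6]/[CH:2]=[CH:4]\c1ccc(Cl)cc1`, with the chlorophenyl group still on C4 and C1 as its methylene end. The other fragment is `N#N`.

What might one predict from the drawing alone? A forecaster who saw only these structures made a reasoned attempt. The forecaster argued that trading a weak nitrogen-nitrogen double bond and two carbon-nitrogen single bonds for a triple bond and a conjugated system should release a large amount of energy. It reasoned that the transition state should therefore be early, with the ring still recognisable. The forecaster expected C4-N7 to let go before C1-N8. It reasoned that partial radical or cationic character on C4 should spread into the aryl ring, whereas C1 should have no such outlet. The forecaster thought an intermediate implausible. It reasoned that the second bond would go on the same slope, so the path would run in one stage through a single saddle. The forecaster expected the aryl group to lower the cost of the stretching, and it guessed one definite value for the barrier.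

Now we turn to the calculation, and two conventions come along with it. The level is B3LYP-D3(BJ)/def2-SVP in the gas phase and the energies are given in electronic energy, unless something else is named; a barrier is counted from the minimum at the reactant end of the path. The bond orders are of Wiberg's kind, in the IAO basis.

We will follow the atoms one stop at a time. What should you watch? Watch the two bonds that break, with length and bond order side by side. Start at the low end of the stretch in which the bonds change. 3% into the stretch of the path in which the bonds change, the electronic energy at B3LYP-D3(BJ)/def2-SVP in the gas phase stands at 2.3 kcal/mol above the minimum at the reactant end of the path; C4-N7 is 1.64 Å long (bond order 0.82), C1-N8 is 1.53 Å long (0.92).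

Look at the same pair of bonds again at the next stop. 25% into that stretch the energy stands at 8.3 kcal/mol; C4-N7 is 1.92 Å long (bond order 0.56), C1-N8 is 1.67 Å long (0.73).

Where does the transition state lie? The transition state lies at 30% of the stretch of the path in which the bonds change.

And how high does it stand? The calculation finds a barrier of 8.5 kcal/mol in electronic energy above the minimum at the reactant end of the path at B3LYP-D3(BJ)/def2-SVP in the gas phase. Right beside it stands a barrier of 13.1 kcal/mol in electronic energy above the minimum at the reactant end of the path at ωB97M-V/def2-TZVP//B3LYP-D3(BJ)/def2-SVP in the gas phase. The blind forecast of 27.0 kcal/mol for the barrier in electronic energy above the minimum at the reactant end of the path at B3LYP-D3(BJ)/def2-SVP in the gas phase was 18.5 kcal/mol too high. As for its place on the path, the blind forecast that the transition state would be early holds: judged by how far the bond changes have come, the transition state is early.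

Now the shape of the path. The forecast that the path would run in one stage holds: the path has a single stage.

Do the two carbon-nitrogen bonds change together or one after the other? C4-N7 reaches half of its change at 33% of the stretch of the path in which the bonds change, and C1-N8 reaches half of its change at 42% of that stretch. On the sequence, the blind forecast that C4-N7 would change before C1-N8 along the path has the numbers leaning in its favour: they put C4-N7 ahead, though not by enough on every measure for a firm call.

The last place to look is the same pair of bonds on the other side of the saddle. 97% into the stretch of the path in which the bonds change, the electronic energy at B3LYP-D3(BJ)/def2-SVP in the gas phase stands at 21.9 kcal/mol below the minimum at the reactant end of the path; C4-N7 is 2.52 Å long (bond order 0.05), C1-N8 is 2.47 Å long (0.06). Note that the point at 97% of that stretch is not the path's end: its energy stands 11.6 kcal/mol above the minimum at the product end of the path. The step comes with a reaction energy of -33.5 kcal/mol in electronic energy between the minima at the two ends of the path at B3LYP-D3(BJ)/def2-SVP in the gas phase.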